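`C[CH2:2][S:1][S@@:4](CC#N)=[O:9]`

Bonds to keep track of: H2-O9 has to form, H2-C2 has to break and S1-S4 has to break. H2 is the atom that changes partners, moving from C2 to O9. The step as drawn is `C[CH2:2][S:1][S@@:4](CC#N)=[O:9]>>C[CH:2]=[S:1].N#CC[S:4][OH:9]`. Reading the left side atom by atom: C2 carries a methyl group, H2 and S1; S1 is joined to C2 and S4; S4 carries O9 by a double bond and also a methylene group that ends in the cyano group. Left of the arrow stands one molecule, right of it stand two, and S1-S4 is the link between the two parts.

As drawn, from left to right, this step is a syn elimination of a thiosulfinate over five centres, giving a thiocarbonyl compound and a sulfenic acid.

On the right side, C2 and S1 stay joined in `C[CH:2]=[S:1]`, and C2-S1 rises to a double bond. S4, O9 and H2 end up in `N#CC[S:4][OH:9]`, where S4-O9 drops to a single bond and O9 holds the former H2. The methyl group and the cyano group take part in none of these changes. Now count the reacting atoms: at the transition state they form a ring of five atoms, running C2, S1, S4, O9, H2 and back to C2.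

Note for later, on the numbers: unless the sentence names something else, read every energy as electronic energy at B3LYP-D3(BJ)/def2-SVP in the gas phase and every barrier as measured from the minimum at the reactant end of the path. On the bonds: the bond orders are of Wiberg's kind, in the IAO basis and the charges are IAO charges.

Now along the path, starting from the reactant end. Where does the transition state lie? The transition state comes at 50% of the stretch of the path in which the bonds change. How much of the bond change is done by then, counted in bond order? The three forming and breaking bonds have made 54% of their change in bond order at the transition state, on average: by that measure (under 40% early, over 60% late) it is central; where it lies on the way, in per cent of the stretch, is another measure. At that saddle point the atoms to watch are H2, placed between C2 and O9, and the pair S1 and S4: the point at 50% of the stretch of the path in which the bonds change has an electronic energy at B3LYP-D3(BJ)/def2-SVP in the gas phase of 16.7 kcal/mol above the minimum at the reactant end of the path, with 1.23 Å for H2-O9 (bond order 0.45), 1.37 Å for H2-C2 (0.43), 2.61 Å for S1-S4 (0.39). How do H2-O9, H2-C2 and S1-S4 compare at this point? H2-O9, H2-C2 and S1-S4 are about equally far along at the transition state.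

How high is the barrier of this step? The calculation gives a 16.7 kcal/mol barrier at B3LYP-D3(BJ)/def2-SVP in the gas phase, in electronic energy, above the minimum at the reactant end of the path. Right beside it stands a 28.0 kcal/mol barrier at ωB97M-V/def2-TZVP//B3LYP-D3(BJ)/def2-SVP in the gas phase, in electronic energy, above the minimum at the reactant end of the path.

Do the bonds change together or one after the other? Along the path H2-C2 and H2-O9 change together. And S1-S4? S1-S4 is half changed at 49% of the stretch of the path in which the bonds change.

Next stop on the path, with an eye on H2-O9, H2-C2 and S1-S4 again: the point at 99% of the stretch of the path in which the bonds change has an electronic energy at B3LYP-D3(BJ)/def2-SVP in the gas phase of 7.7 kcal/mol above the minimum at the reactant end of the path, with 0.99 Å for H2-O9 (bond order 0.80), 2.00 Å for H2-C2 (0.06), 2.94 Å for S1-S4 (0.11). For the step as a whole, the calculation finds a reaction energy of 6.4 kcal/mol at B3LYP-D3(BJ)/def2-SVP in the gas phase, in electronic energy, between the minima at the two ends of the path. The def2-SVP basis is too small for the bonds of oxidised sulfur. This step's reaction energy is better taken from ωB97M-V/def2-TZVP, which on the same geometries gives +14.2 kcal/mol.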